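In `C[C:4](=[CH2:3])[CH2:2][S@@:7](C)=[N:1]C(=O)C1CCC1>>C[C:4]([CH2:3][N:1](C(=O)C1CCC1)[S:7]C)=[CH2:2]`, the bond C3-N1 has to be made and C2-S7 has to be broken. C3-C4 and N1-S7 drop to single bonds and C4-C2 gains double-bond character. In the reactant, C2 is the methylene group on sulfur S7, C3 is the methylene end of the alkene, and C4 carries a methyl group. N1 is joined to S7 and bears a carbonyl group with a cyclobutane ring on it.

As drawn, from left to right, this step is a [2,3] rearrangement of an allyl sulfilimine to an N-allyl sulfenamide.

How high is the saddle point on the way from one structure to the other, and what energy does the whole step release or cost? The saddle point and the minima on both sides were optimised at B3LYP-D3(BJ)/def2-SVP, and each further level below is a single point on those structures. The level is B3LYP-D3(BJ)/def2-SVP in the gas phase, the energies are given in electronic energy and a barrier is counted from the reactant at its lowest located minimum, unless something else is named. On this footing the calculation gives a 14.0 kcal/mol barrier in electronic energy above the reactant at its lowest located minimum at B3LYP-D3(BJ)/def2-SVP in the gas phase. For the whole step there is a reaction energy that comes to -30.2 kcal/mol in electronic energy between the reactant and the product, each at its lowest located minimum at B3LYP-D3(BJ)/def2-SVP in the gas phase.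

What do the same structures give with another functional on the same basis set? The single points yield a 17.6 kcal/mol barrier in electronic energy above the reactant at its lowest located minimum at PBE0-D3(BJ)/def2-SVP//B3LYP-D3(BJ)/def2-SVP in the gas phase. The step as a whole comes out with a reaction energy that comes to -30.0 kcal/mol in electronic energy between the reactant and the product, each at its lowest located minimum at PBE0-D3(BJ)/def2-SVP//B3LYP-D3(BJ)/def2-SVP in the gas phase. Put as a shift, from B3LYP-D3(BJ)/def2-SVP to PBE0-D3(BJ)/def2-SVP//B3LYP-D3(BJ)/def2-SVP the barrier, counted from the reactant at its lowest located minimum, rises by 3.6 kcal/mol; both barriers are in electronic energy in the gas phase.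

The next question concerns a third functional, still on the same basis set. What does ωB97X-D/def2-SVP give? Here the saddle point stands at a 20.0 kcal/mol barrier in electronic energy above the reactant at its lowest located minimum at ωB97X-D/def2-SVP//B3LYP-D3(BJ)/def2-SVP in the gas phase. For the overall step the calculation has a reaction energy that comes to -32.9 kcal/mol in electronic energy between the reactant and the product, each at its lowest located minimum at ωB97X-D/def2-SVP//B3LYP-D3(BJ)/def2-SVP in the gas phase. As a shift, from B3LYP-D3(BJ)/def2-SVP to ωB97X-D/def2-SVP//B3LYP-D3(BJ)/def2-SVP the barrier, counted from the reactant at its lowest located minimum, rises by 6.0 kcal/mol; both barriers are in electronic energy in the gas phase.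

One question remains. ωB97X-D/def2-TZVP differs from ωB97X-D/def2-SVP in its basis set alone, so what does it give on these structures? The saddle point now comes with a 24.1 kcal/mol barrier in electronic energy above the reactant at its lowest located minimum at ωB97X-D/def2-TZVP//B3LYP-D3(BJ)/def2-SVP in the gas phase. The overall step carries a reaction energy that comes to -23.3 kcal/mol in electronic energy between the reactant and the product, each at its lowest located minimum at ωB97X-D/def2-TZVP//B3LYP-D3(BJ)/def2-SVP in the gas phase. Counted against the level of the optimisation, from B3LYP-D3(BJ)/def2-SVP to ωB97X-D/def2-TZVP//B3LYP-D3(BJ)/def2-SVP the barrier, counted from the reactant at its lowest located minimum, rises by 10.1 kcal/mol; both barriers are in electronic energy in the gas phase.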